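Two bonds have to be made in `[F:4][C:3][F:7].COc1ccccc1C(C)(C)[C:9]#[CH:1]>>COc1ccccc1C(C)(C)[C:9]1=[CH:1][C@:3]1([F:4])[F:7]`: C3-C1 and C3-C9. Nothing is drawn as breaking. C3 is the carbene carbon, and it carries F4 and F7 into the product. C1 is the alkyne end that bears hydrogen, and C9 is the alkyne carbon joined to the quaternary carbon with its two methyl groups and the methoxy-substituted aryl ring. C1-C9 is drawn triple on the left and double on the right, and C1, C9 and C3 make up the three-membered ring of the product. The step drawn here, read from left to right, is an addition of a singlet carbene to an alkyne (a cyclopropene forms).

A synthetic chemist picks up a barrier from a paper as a single number, yet that number belongs to a level. The saddle point and the minima on both sides were optimised at B3LYP-D3(BJ)/def2-SVP, and every other level below is a single point on those geometries. Two questions are open. How high is the barrier for this carbene and this alkyne? And how far does that number differ from one level to the next?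

The level is B3LYP-D3(BJ)/def2-SVP in the gas phase and the energies are given in electronic energy, unless something else is named; a barrier is counted from the separated molecules. For the addition, the calculation gives a barrier of 4.0 kcal/mol in electronic energy above the separated molecules at B3LYP-D3(BJ)/def2-SVP in the gas phase. The product side comes in with a reaction energy in electronic energy between the separate, relaxed molecules of the two sides at B3LYP-D3(BJ)/def2-SVP in the gas phase that comes to -60.1 kcal/mol.

Now take the dispersion term off the same functional and basis set. Here the step shows a barrier of 9.6 kcal/mol in electronic energy above the separated molecules at B3LYP/def2-SVP//B3LYP-D3(BJ)/def2-SVP in the gas phase. At B3LYP-D3(BJ)/def2-SVP, in electronic energy, the D3(BJ) dispersion term lowers the barrier, counted from the separated molecules, by 5.6 kcal/mol. For the two ends of the step, this case has a reaction energy in electronic energy between the separate, relaxed molecules of the two sides at B3LYP/def2-SVP//B3LYP-D3(BJ)/def2-SVP in the gas phase that comes to -55.5 kcal/mol.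

Next the dispersion term goes back on and the basis set changes. The addition then shows a barrier of 7.6 kcal/mol in electronic energy above the separated molecules at B3LYP-D3(BJ)/def2-TZVP//B3LYP-D3(BJ)/def2-SVP in the gas phase. Set against B3LYP-D3(BJ)/def2-SVP, B3LYP-D3(BJ)/def2-TZVP//B3LYP-D3(BJ)/def2-SVP raises the barrier, counted from the separated molecules, by 3.6 kcal/mol, both in electronic energy in the gas phase. The two ends of the step stand at a reaction energy in electronic energy between the separate, relaxed molecules of the two sides at B3LYP-D3(BJ)/def2-TZVP//B3LYP-D3(BJ)/def2-SVP in the gas phase that comes to -51.3 kcal/mol.

Last comes another functional on the original basis set. With it the step has a barrier of 2.9 kcal/mol in electronic energy above the separated molecules at PBE0-D3(BJ)/def2-SVP//B3LYP-D3(BJ)/def2-SVP in the gas phase. The two ends of the step stand at a reaction energy in electronic energy between the separate, relaxed molecules of the two sides at PBE0-D3(BJ)/def2-SVP//B3LYP-D3(BJ)/def2-SVP in the gas phase that comes to -69.5 kcal/mol. Set against B3LYP-D3(BJ)/def2-SVP, PBE0-D3(BJ)/def2-SVP//B3LYP-D3(BJ)/def2-SVP lowers the barrier, counted from the separated molecules, by 1.1 kcal/mol, both in electronic energy in the gas phase.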